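Both paths start from the same two molecules, `C/[N+:2]([O-:8])=[CH:5]/c1ccccc1Cl` and `C[C:6]#[CH:1]`. In the former, N2 carries a methyl group and O8, and a double bond joins it to C5. C5 bears a hydrogen and a benzene ring with chlorine beside the point of attachment. N2 has a formal positive charge and O8 a formal negative one. In the latter, a triple bond joins C6, which bears a methyl group, to C1, which bears a hydrogen.

What do the two paths have in common? On each, C5 and O8 both take a new bond to one end of the triple bond. C5-N2 drops to a single bond, and C6-C1 drops to a double bond. N2-O8 is drawn as a single line on both sides of the reaction, and the formal charges on N2 and O8 are gone in the product. Each product is a ring of five atoms. On both paths the reacting atoms form a ring of five atoms at the transition state.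

Which end of the triple bond goes to which atom? Here the paths part. On the substituted carbon at carbon path, C5-C6 forms and O8-C1 forms: `C/[N+:2]([O-:8])=[CH:5]/c1ccccc1Cl.C[C:6]#[CH:1]>>C[N:2]1[O:8][CH:1]=[C:6](C)[C@H:5]1c1ccccc1Cl`. The methyl-bearing carbon then stands beside C5 in `C[C:6]1=[CH:1][O:8][N:2](C)[C@@H:5]1c1ccccc1Cl`. On the substituted carbon at oxygen path, C5-C1 forms and O8-C6 forms: `C/[N+:2]([O-:8])=[CH:5]/c1ccccc1Cl.C[C:6]#[CH:1]>>C[N:2]1[O:8][C:6](C)=[CH:1][C@H:5]1c1ccccc1Cl`. The methyl-bearing carbon then stands beside O8 in `CC1=C[C@@H](c2ccccc2Cl)N(C)O1`. For the bonds and atoms below, the charges are IAO charges and the bond orders are of Wiberg's kind, in the IAO basis, at B3LYP-D3(BJ)/def2-SVP.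

What has happened to the new bonds at the transition state of the substituted carbon at carbon path? In the optimised structure, C5-C6 has covered 33% of the way to its product bond order at the transition state of the substituted carbon at carbon path, and O8-C1 has covered 34% of the way to its product bond order.

And on the other path, where the new bonds are C5-C1 and O8-C6? There, C5-C1 has covered 36% of the way to its product bond order at the transition state of the substituted carbon at oxygen path, and O8-C6 has covered 30% of the way to its product bond order.

How high do the two transition states stand? For this question, energies are given in electronic energy at ωB97M-V/def2-TZVP//B3LYP-D3(BJ)/def2-SVP in the gas phase, unless something else is named, and a barrier is counted from the separated molecules. In the calculation, from the substituted carbon at oxygen path to the substituted carbon at carbon path the barrier in electronic energy above the separated molecules at ωB97M-V/def2-TZVP//B3LYP-D3(BJ)/def2-SVP in the gas phase goes up by 2.8 kcal/mol, from 14.5 kcal/mol to 17.3 kcal/mol. The substituted carbon at oxygen path is favoured over the substituted carbon at carbon path, of the paths computed.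

What sets the two transition states apart? One question is where each lies between the reactants and the product: the transition state is early in both paths. Another is whether the two new bonds of the substituted carbon at carbon path stand level or apart. At the transition state of the substituted carbon at carbon path, O8-C1 and C5-C6 are about equally far along.

How do the atoms compare across the two structures? C5 and O8 are the atoms of the starting molecule that take a new bond on both paths. The charge on C5 at the transition state of the substituted carbon at oxygen path, -0.03 e, and that at the transition state of the substituted carbon at carbon path, -0.05 e, are about the same. For the oxygen, the charge on O8 at the transition state of the substituted carbon at carbon path, -0.41 e, is more positive than that at the transition state of the substituted carbon at oxygen path, -0.45 e.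

What of the two ends of the triple bond? The calculation shows C1 with a charge of -0.16 e at the transition state of the substituted carbon at carbon path and C6 with a charge of -0.07 e. The rival structure has C1 with a charge of -0.28 e at the transition state of the substituted carbon at oxygen path and C6 with a charge of 0.04 e.

How do the two rings compare once they are closed? Here the products are set beside each other: the reaction energy in electronic energy between the separate, relaxed molecules of the two sides at ωB97M-V/def2-TZVP//B3LYP-D3(BJ)/def2-SVP in the gas phase on the substituted carbon at oxygen path, -49.3 kcal/mol, is lower than that on the substituted carbon at carbon path, -45.2 kcal/mol.

One further reading remains, taken with the method that produced the geometries themselves. The barrier in electronic energy above the separated molecules at B3LYP-D3(BJ)/def2-SVP in the gas phase on the substituted carbon at oxygen path, 10.7 kcal/mol, is lower than that on the substituted carbon at carbon path, 12.6 kcal/mol.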